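`C=[C:8]=[N:6]/[C:3](N)=[CH:7]/C`

In the open-chain reactant, C3 carries an amino group and is joined by a double bond to C7, which carries one hydrogen and a methyl group, while C8 carries no hydrogen and stands doubly bonded both to N6 and to a methylene carbon. The step as drawn is `C=[C:8]=[N:6]/[C:3](N)=[CH:7]/C>>C=[C:8]1[N:6]=[C:3](N)[CH:7]1C`. The class of this step gathers steps that start from one molecule, drawn from a public data set and recomputed alike, in each of which, as here, a carbon-carbon bond forms, a carbon-nitrogen single bond becomes a double bond, a carbon-carbon double bond becomes a single bond and a carbon-nitrogen double bond becomes a single bond. The sorting looks at the changing bonds and at which of them share an atom, at nothing beyond in the molecule; the members hold up to 10 non-hydrogen atoms. The reactant is a single molecule with four heavy atoms in one unbranched sequence of reacting centres, C8, N6, C3 and C7, and the two ends of that sequence, C7 and C8, share no bond as drawn. The new bond C7-C8 links those two ends. C3-C7 drops to a single bond, C3-N6 rises to a double bond, and N6-C8 drops to a single bond. The product `C=[C:8]1[N:6]=[C:3](N)[CH:7]1C` holds a four-membered ring made of one nitrogen and three carbons. In it, C8 bears a methylene group outside the ring, C3 bears the amino group, and C7 is now a ring carbon with four single bonds, one each to its hydrogen and its methyl group. Both barriers are electronic energies in the gas phase, counted from the minimum at the reactant end of the path, on geometries from B3LYP-D3(BJ)/def2-SVP. Between B3LYP/def2-SVP and B3LYP-D3(BJ)/def2-SVP this step's barrier moves by -0.4 kcal/mol: from 28.6 kcal/mol to 28.2 kcal/mol. Of its class 289 steps are computed alike: for them that move has a median of -0.3 kcal/mol, and eight of ten lie between -0.8 kcal/mol and +0.1 kcal/mol: this step lies inside that span. The class's median move is small, -0.3 kcal/mol, so it is the allowance that counts; for a next step of this class computed alike, add the class's median to its barrier at B3LYP/def2-SVP and allow 0.5 kcal/mol either way for the barrier at B3LYP-D3(BJ)/def2-SVP: of the steps counted, eight of ten or more bear that out. Left as it stands, this step's 28.6 kcal/mol at B3LYP/def2-SVP lies 0.4 kcal/mol from its barrier at B3LYP-D3(BJ)/def2-SVP; the class's median added gives a sum of 28.3 kcal/mol, 0.1 kcal/mol away: within the allowance. This step is one of the 289 steps counted.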